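The reaction is drawn as `Fc1cccc([C:9]2=[CH:1][C:2](=[O:8])[C:7](=[O:10])[O:3]2)c1>>Fc1cccc([C:9]([CH:1]=[C:2]=[O:8])=[O:3])c1.[C-:7]#[O+:10]`, and its left side holds a five-membered ring. C7 bears the exocyclic oxygen O10 and stands between the ring oxygen O3 and C2. C2 bears O8, and C9 carries the fluorinated aryl group and is joined to C1 by a double bond. The step drawn here, read from left to right, is a loss of carbon monoxide from a furan-2,3-dione to an alpha-oxoketene. As drawn, two bonds break, O3-C7 and C7-C2, and C7 departs with O10 as carbon monoxide. O3-C9 rises to a double bond, C1-C9 drops to a single bond, C2-C1 rises to a double bond, and C7-O10 rises to a triple bond.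

From these structures the forecaster reasoned that a carbon-carbon bond between two carbonyl carbons would be fragile. It reasoned that electrons would flow from O3 through C9 and C1 into the new ketene bond. The forecaster concluded that these features would temper the barrier of a two-bond cleavage. For the reaction energy, the forecaster expected the strong triple bond of carbon monoxide and the conjugated product to be set against a reactive ketene unit and the two bonds given up. It concluded that the electronic energy change would lie just on the uphill side of neutral.

For the energies that come next, unless something else is named, an energy here is an electronic energy at ωB97M-V/def2-TZVP on geometries from B3LYP-D3(BJ)/def2-SVP in the gas phase, and a barrier is counted from the reactant at its lowest located minimum. The calculation finds a barrier in electronic energy above the reactant at its lowest located minimum at ωB97M-V/def2-TZVP//B3LYP-D3(BJ)/def2-SVP in the gas phase that comes to 27.7 kcal/mol. The blind forecast of 31.0 kcal/mol for the barrier in electronic energy above the reactant at its lowest located minimum at ωB97M-V/def2-TZVP//B3LYP-D3(BJ)/def2-SVP in the gas phase came out 3.3 kcal/mol too high.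

The same saddle point can also be quoted in other kinds of energy. With zero-point energy included, the climb comes out as a barrier in electronic energy with zero-point energy above the reactant at its lowest located minimum at ωB97M-V/def2-TZVP//B3LYP-D3(BJ)/def2-SVP in the gas phase that comes to 24.9 kcal/mol. The enthalpy scale shows a barrier in enthalpy above the reactant at its lowest located minimum at ωB97M-V/def2-TZVP//B3LYP-D3(BJ)/def2-SVP in the gas phase that comes to 25.6 kcal/mol. The free energy of activation is the free energy of the saddle point minus that of the reactant. On that scale the harmonic treatment gives a barrier in free energy (harmonic, 1 atm) above the reactant at its lowest located minimum at ωB97M-V/def2-TZVP//B3LYP-D3(BJ)/def2-SVP in the gas phase that comes to 23.6 kcal/mol. Treating the low modes after Grimme gives a barrier in free energy (low modes after Grimme, 1 atm) above the reactant at its lowest located minimum at ωB97M-V/def2-TZVP//B3LYP-D3(BJ)/def2-SVP in the gas phase that comes to 24.0 kcal/mol. The other standard state comes with a barrier in free energy (harmonic, 1 M) above the reactant at its lowest located minimum at ωB97M-V/def2-TZVP//B3LYP-D3(BJ)/def2-SVP in the gas phase that comes to 23.6 kcal/mol and a barrier in free energy (low modes after Grimme, 1 M) above the reactant at its lowest located minimum at ωB97M-V/def2-TZVP//B3LYP-D3(BJ)/def2-SVP in the gas phase that comes to 24.0 kcal/mol.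

The next question is the level of theory. Here, keeping the structures of the saddle point and of the minima on both sides as B3LYP-D3(BJ)/def2-SVP gave them, the barrier in electronic energy above the reactant at its lowest located minimum in the gas phase is 28.1 kcal/mol at B3LYP-D3(BJ)/def2-SVP, 27.1 kcal/mol at B3LYP-D3(BJ)/6-31G(d), 27.9 kcal/mol at M06-2X/6-311+G(d,p) and 27.7 kcal/mol at ωB97M-V/def2-TZVP. Set against B3LYP-D3(BJ)/def2-SVP, M06-2X/6-311+G(d,p)//B3LYP-D3(BJ)/def2-SVP moves the barrier, counted from the reactant at its lowest located minimum, by 0.2 kcal/mol, which counts as about the same, both in electronic energy in the gas phase.

Continuum solvent models come last. Going from the gas phase to a conductor-like polarizable continuum model of toluene at B3LYP-D3(BJ)/def2-SVP, in electronic energy, raises the barrier, counted from the reactant at its lowest located minimum, by 1.8 kcal/mol. Going from the gas phase to the SMD (solvation model based on density) continuum model of toluene at B3LYP-D3(BJ)/def2-SVP, in electronic energy, raises the barrier, counted from the reactant at its lowest located minimum, by 3.0 kcal/mol. Going from the gas phase to a conductor-like polarizable continuum model of acetonitrile at B3LYP-D3(BJ)/def2-SVP, in electronic energy, raises the barrier, counted from the reactant at its lowest located minimum, by 3.4 kcal/mol. Going from the gas phase to the SMD (solvation model based on density) continuum model of acetonitrile at B3LYP-D3(BJ)/def2-SVP, in electronic energy, raises the barrier, counted from the reactant at its lowest located minimum, by 4.6 kcal/mol.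

The step leads to the ketene and carbon monoxide. The path ends with an 11.9 kcal/mol reaction energy in electronic energy between the minima at the two ends of the path at ωB97M-V/def2-TZVP//B3LYP-D3(BJ)/def2-SVP in the gas phase. The geometry's own level has an 18.7 kcal/mol reaction energy in electronic energy between the minima at the two ends of the path at B3LYP-D3(BJ)/def2-SVP in the gas phase. The separated products give a 13.9 kcal/mol reaction energy in electronic energy between the separate, relaxed molecules of the two sides at ωB97M-V/def2-TZVP//B3LYP-D3(BJ)/def2-SVP in the gas phase. The blind forecast of 5.0 kcal/mol for the reaction energy in electronic energy between the separate, relaxed molecules of the two sides at ωB97M-V/def2-TZVP//B3LYP-D3(BJ)/def2-SVP in the gas phase came out 8.9 kcal/mol too low.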